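`O=[N+]([O-])c1ccc([S@:9]([CH2:7][CH:5]=[CH2:2])=[O:6])cc1`

The ring of five atoms at the transition state is S9, O6, C2, C5, C7, and the step to read it in is `O=[N+]([O-])c1ccc([S@:9]([CH2:7][CH:5]=[CH2:2])=[O:6])cc1>>O=[N+]([O-])c1ccc([S:9][O:6][CH2:2][CH:5]=[CH2:7])cc1`. On the left, S9 carries O6, the aryl ring with its nitro group, and C7 of the allyl chain. On the right, O6 stands between S9 and C2, and S9 is left with O6 and the aryl ring. So the new bond is C2-O6, and C7-S9 breaks. C5-C7 rises to a double bond, C2-C5 drops to a single bond, and S9-O6 drops to a single bond. The step drawn here, read from left to right, is a [2,3]-sigmatropic rearrangement of an allylic sulfoxide or selenoxide (the Mislow-Evans type).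

Note for later me: the barrier of this one saddle point comes as several numbers. How high is it in bare electronic energy? What happens to the number as zero-point energy, enthalpy, free energy, the low modes and the standard state come in one by one? And from where is it counted?

Convention for these notes: the level is ωB97M-V/def2-TZVP//B3LYP-D3(BJ)/def2-SVP in the gas phase and the energies are given in electronic energy, unless something else is named; a barrier is counted from the reactant at its lowest located minimum. The saddle point stands at a 22.7 kcal/mol barrier in electronic energy above the reactant at its lowest located minimum at ωB97M-V/def2-TZVP//B3LYP-D3(BJ)/def2-SVP in the gas phase.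

Next kind: with zero-point energy in the count, the climb comes to a 22.2 kcal/mol barrier in electronic energy with zero-point energy above the reactant at its lowest located minimum at ωB97M-V/def2-TZVP//B3LYP-D3(BJ)/def2-SVP in the gas phase. Taken as a shift, going from electronic energy to electronic energy with zero-point energy at B3LYP-D3(BJ)/def2-SVP in the gas phase moves the barrier, counted from the reactant at its lowest located minimum, by 0.5 kcal/mol, which counts as about the same.

The enthalpy of activation is the difference in enthalpy between the transition state and the reactant, that is, electronic energy plus zero-point energy plus thermal energy and the pressure-volume term. For this saddle point the calculation has a 21.7 kcal/mol barrier in enthalpy above the reactant at its lowest located minimum at ωB97M-V/def2-TZVP//B3LYP-D3(BJ)/def2-SVP in the gas phase.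

The harmonic treatment of free energy brings a 22.9 kcal/mol barrier in free energy (harmonic, 1 atm) above the reactant at its lowest located minimum at ωB97M-V/def2-TZVP//B3LYP-D3(BJ)/def2-SVP in the gas phase. Taken as a shift again, going from electronic energy to free energy (harmonic, 1 atm) at B3LYP-D3(BJ)/def2-SVP in the gas phase moves the barrier, counted from the reactant at its lowest located minimum, by 0.2 kcal/mol, which counts as about the same. Handling the low modes after Grimme, the calculation arrives at a 22.7 kcal/mol barrier in free energy (low modes after Grimme, 1 atm) above the reactant at its lowest located minimum at ωB97M-V/def2-TZVP//B3LYP-D3(BJ)/def2-SVP in the gas phase.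

Now the standard state. With harmonic modes the count stands at a 22.9 kcal/mol barrier in free energy (harmonic, 1 M) above the reactant at its lowest located minimum at ωB97M-V/def2-TZVP//B3LYP-D3(BJ)/def2-SVP in the gas phase. With the low modes after Grimme it stands at a 22.7 kcal/mol barrier in free energy (low modes after Grimme, 1 M) above the reactant at its lowest located minimum at ωB97M-V/def2-TZVP//B3LYP-D3(BJ)/def2-SVP in the gas phase.

Then the starting point. One molecule reacts here, so there are no separated partners to count from. The reactant at its lowest located minimum has been the zero up to now. The path has an end of its own on the reactant side, and from there the saddle point stands at a 22.8 kcal/mol barrier in electronic energy above the minimum at the reactant end of the path at ωB97M-V/def2-TZVP//B3LYP-D3(BJ)/def2-SVP in the gas phase.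

Where does the step lead? The step has a reaction energy in electronic energy between the minima at the two ends of the path at B3LYP-D3(BJ)/def2-SVP in the gas phase that comes to -11.6 kcal/mol. The step also has a reaction energy in electronic energy between the minima at the two ends of the path at ωB97M-V/def2-TZVP//B3LYP-D3(BJ)/def2-SVP in the gas phase that comes to -1.4 kcal/mol. By experiment, the equilibrium between an allylic sulfoxide and its sulfenate usually lies on the side of the sulfoxide.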